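`[CoH:1]<-1(<-[P:5](C)(c2ccccc2)C)(<-[C-]#[O+])(<-[CH:4](=[CH2:6]1)Cn1c(/C=C2/c3cc([nH]c(c3C(O2)=O)=O)C)ccc1CO)<-[C-:2]#[O+]`

A: The organic partner is a pyrrole with an allyl group on its ring nitrogen, a hydroxymethyl group on one neighbouring ring carbon and, on the other, an exocyclic alkene leading to a methylpyridone fused to a lactone. Its allyl alkene, C4-C6, sits side-on on Co1, with C6 as the terminal carbon and C4 carrying the rest of the molecule. H1 sits on Co1 as well.

`[CoH:1]<-1(<-[P:5](C)(c2ccccc2)C)(<-[C-]#[O+])(<-[CH:4](=[CH2:6]1)Cn1c(/C=C2/c3cc([nH]c(c3C(O2)=O)=O)C)ccc1CO)<-[C-:2]#[O+]>>[Co:1](<-[C-:2]#[O+])([C@@H:4](Cn1c(ccc1/C=C1\OC(c2c1cc([nH]c2=O)C)=O)CO)[CH3:6])(<-[P:5](c1ccccc1)(C)C)<-[C-]#[O+]`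

B: What else does the metal hold?

A: At the start Co1 carries dimethylphenylphosphine and two carbon monoxide ligands.

B: And how do H1 and the alkene stand on the metal?

A: On Co1, P5 starts opposite H1, and at the end it still stands opposite H1. At the start the alkene is already lined up with the bond from Co1 to H1.

B: Which step is this?

A: As drawn, the step is an insertion of an alkene into a cobalt-hydrogen bond that gives the branched alkyl. C6-H1 forms, and Co1-H1 and Co1-C6 pass into an agostic contact. The drawing omits it, but at the end H1 and C6 are still held by Co1, an agostic contact.

B: Both energies and geometries were obtained with OrbMol v2, which is a neural network potential; OrbMol v2 was fitted to ωB97M-V/def2-TZVPD, and a small network trained at that level on like steps corrected energies and geometries alike. All three points were computed with paired spins, as a singlet.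

A: The forecaster saw the structures, the type of step, the method and a remark on the start, but no number. The forecaster reasoned that little reorganisation was needed and that the phosphine weakened and polarised Co1-H1. It judged that the electron-rich phosphine also held the alkene a little more firmly through back-donation, yet it still expected hydride transfer on a first-row metal to be easy, with a modest barrier. It counted against the product the steric cost of the substituent on C4, the weaker bond to a secondary carbon and the lost donation of the alkene. It set against these the new carbon-hydrogen bond, the new cobalt-carbon sigma bond and some recovery through an agostic contact from the new methyl group, and it committed to a roughly thermoneutral step, slightly uphill. From these energies it expected a saddle point early to midway, with Co1-H1 only a little stretched and H1 still far from C6.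

B: What did the calculation give for the energies?

A: The measure is gas-phase electronic energy, from the first minimum. The forward step has a 1.4 kcal/mol barrier. The barrier comes from a single initial conformer. On the barrier the forecaster offered 8.0 kcal/mol, which is 6.6 kcal/mol too high. The step ends 3.7 kcal/mol below its start, with 5.1 kcal/mol for the reverse step. The guess for end minus start, 1.5 kcal/mol, lay 5.2 kcal/mol too high. One barrier of the step, forward or back, is near the error of the method. Zero-point energy is left out of the electronic energies, while a hydrogen moves in this step.

B: And the moving hydrogen?

A: In the first minimum Co1-H1 is 1.47 Å, at the transition state 1.49 Å, in the second minimum 1.65 Å. On Co1-H1 in the transition structure the forecaster named 1.53 Å, which is 0.04 Å too long. At the transition state C6-H1 is 1.67 Å, in the second minimum 1.21 Å. The guess for C6-H1 in the transition structure, 1.70 Å, came out 0.03 Å too long. At the transition state the angle Co1-H1-C6 comes to 84°.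

B: What happens to the alkene carbons?

A: At the saddle point Co1-C6 stands at 2.13 Å; it is 2.19 Å in the first minimum and 2.14 Å in the second minimum. At the saddle point Co1-C4 is 2.09 Å, in the second minimum 1.97 Å. C4-C6 is 1.36 Å in the first minimum, 1.40 Å in the transition state and 1.47 Å in the second minimum.

B: And the ligands that stay on the metal?

A: Co1-P5 passes from 2.20 Å in the first minimum to 2.17 Å at the saddle point and to 2.13 Å in the second minimum. Co1-C2 moves from 1.75 Å in the first minimum to 1.77 Å at the saddle and to 1.81 Å in the second minimum.

B: Which alternatives stayed outside the work?

A: Forms with the ligands rearranged were not computed. No other reactive group of the molecule was examined. The drawing fixed which carbon ends on cobalt, and the calculation did not choose it.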